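As drawn in `CC(C)(C)[C:6]#[N+:4][N-:2]C.FC(F)(F)[C:8]#[N:9]>>CC(C)(C)[c:6]1[n:4][n:2](C)[c:8](C(F)(F)F)[n:9]1`, a tert-butyl group sits on C6 and a methyl group on N2, while a trifluoromethyl group sits on C8 of the other molecule. N4 stands between C6 and N2 and bears a formal positive charge, and N2 bears a formal negative charge. N9 carries no substituent. The step drawn here, read from left to right, is a 1,3-dipolar cycloaddition of a nitrile imine to a cyano group. Partner A is `C[N-:2][N+:4]#[C:6]C(C)(C)C`, which bears N2, N4 and C6, and partner B is `[N:9]#[C:8]C(F)(F)F`, which bears C8 and N9.

The drawing fixes the connectivity. Two bonds form, C6-N9 and N2-C8, and the result is `C[n:2]1[n:4][c:6](C(C)(C)C)[n:9][c:8]1C(F)(F)F`. That product holds a five-membered ring. In the ring, N4 links C6 to N2 and N9 links C6 to C8, so the methyl and trifluoromethyl groups stand on neighbouring ring atoms. C6-N4 and N9-C8, drawn triple in the reactants, become ring bonds.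

The structures leave several matters open, and in what follows, charges are IAO charges and bond orders are Wiberg bond orders in the IAO basis, at B3LYP-D3(BJ)/def2-SVP. How long are the two new bonds at the transition state, how far has each come, and where does that point lie between the two ends? Does charge pass between the partners, and in which direction? What does it cost to bend each partner into shape? How high is the barrier?

The optimised structure has C6-N9 at 2.41 Å and N2-C8 at 2.15 Å at the transition state. For comparison, the path ends with a C6-N9 distance of 1.37 Å at the product end of the path and an N2-C8 distance of 1.36 Å. In terms of bonding, the bond order of C6-N9 at the transition state, 0.16, is smaller than that of N2-C8, 0.25. C6-N9 stands at 11% of its change in bond order at the transition state, and N2-C8 stands at 18% of its change in bond order. The bonds drawn triple in the reactants appear with a C6-N4 bond order of 2.20 and an N9-C8 bond order of 2.64. This is an early transition state. Does the path pass through an intermediate on its way to the ring? Along the path the bonds change in one stage.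

Now the direction of charge flow. Partner A has given up 0.19 e of charge at the transition state, and partner B has taken up 0.19 e of charge at the transition state. The frontier orbitals offer two pairings, and the gap from the HOMO of partner A to the LUMO of partner B at B3LYP-D3(BJ)/def2-SVP, 4.8 eV, is smaller than the gap from the HOMO of partner B to the LUMO of partner A at B3LYP-D3(BJ)/def2-SVP, 10.4 eV.

Energies come next, and unless something else is named, an energy here is an electronic energy at ωB97M-V/def2-TZVP on geometries from B3LYP-D3(BJ)/def2-SVP in the gas phase and a barrier is counted from the complex of the two partners. What does the bending cost each partner? The electronic distortion energy of partner A at B3LYP-D3(BJ)/def2-SVP in the gas phase, 9.9 kcal/mol, is larger than that of partner B, 5.8 kcal/mol. The same geometry carries an electronic interaction energy of -21.8 kcal/mol between the two distorted partners at the transition state at B3LYP-D3(BJ)/def2-SVP in the gas phase.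

How high, then, is the step? The calculation gives a barrier of 4.2 kcal/mol at ωB97M-V/def2-TZVP//B3LYP-D3(BJ)/def2-SVP in the gas phase, in electronic energy, above the complex of the two partners. And where does the step end? The ring closes with a reaction energy of -90.4 kcal/mol at ωB97M-V/def2-TZVP//B3LYP-D3(BJ)/def2-SVP in the gas phase, in electronic energy, between the minima at the two ends of the path.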